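The forecaster saw the structures, the bonds that change, the level and the medium. It saw no number of the calculation. I start where it started, with the drawing.

The step is `CC(=O)O[C:2](=[CH2:4])[CH2:6][O:3][C:7](C(F)(F)F)=[NH:5]>>CC(=O)O[C:2]([CH2:4][NH:5][C:7](C(F)(F)F)=[O:3])=[CH2:6]`.

The step drawn here, read from left to right, is a [3,3]-sigmatropic rearrangement of an allylic imidate to an amide (the Overman type).

I read the atoms one by one. C7 carries the trifluoromethyl group. C7 is bonded to O3 and, by a double bond, to N5. O3 is bonded to C6. C6 is bonded to C2. C2 carries the acetoxy group and a double bond to C4. Now the changes. N5-C4 forms. O3-C6 breaks. C2-C4 drops to a single bond. C6-C2 rises to a double bond. C7-O3 rises to a double bond. N5-C7 drops to a single bond. The atoms O3, C7, N5, C4, C2 and C6 make a ring of six.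

Next, the forecaster's reasoning. The forecaster reasoned that a carbonyl would replace the imine. It also reasoned that a carbon-nitrogen single bond would replace a weaker allylic carbon-oxygen bond. It concluded that this driving force would keep the transition state from being late. The forecaster expected bond making and bond breaking to be roughly balanced. The forecaster reasoned that the trifluoromethyl group would make N5 a poorer nucleophile and would also weaken O3-C6. It judged the net effect on the barrier to be modest. The forecaster thought the acetoxy group would donate lone-pair density into C4 and lower the barrier somewhat. The forecaster reasoned that this thermal shift would need heating, and it guessed a barrier from that. It expected N5-C4 somewhat longer than O3-C6 at the transition state, and it guessed a length for each. The forecaster concluded that the transition state would be central.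

Now the calculation. I fix the terms before any energy. The setting, unless another is named: free energy (harmonic, 1 M), ωB97M-V/def2-TZVP//B3LYP-D3(BJ)/def2-SVP, the gas phase, with a barrier measured from the reactant at its lowest located minimum.

I take the two ends of the step. The calculation puts between them a reaction energy that comes to -19.9 kcal/mol between the reactant and the product, each at its lowest located minimum, in free energy (harmonic, 1 M) at ωB97M-V/def2-TZVP//B3LYP-D3(BJ)/def2-SVP in the gas phase.

Now the climb. The path has a barrier that comes to 38.2 kcal/mol above the reactant at its lowest located minimum, in free energy (harmonic, 1 M) at ωB97M-V/def2-TZVP//B3LYP-D3(BJ)/def2-SVP in the gas phase. The blind forecast of 26.0 kcal/mol for the barrier in free energy (harmonic, 1 M) above the reactant at its lowest located minimum at ωB97M-V/def2-TZVP//B3LYP-D3(BJ)/def2-SVP in the gas phase lies 12.2 kcal/mol under the calculated value.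

I go to the geometry. The saddle point in the calculation is a chair: the six atoms of the ring lie roughly as in the chair form of cyclohexane.

I take the bond that breaks. It opens with an O3-C6 distance of 1.44 Å at the reactant end of the path. Next comes an O3-C6 distance of 1.97 Å at the transition state. The forecast of 2.00 Å for O3-C6 is 0.03 Å longer than the calculated value and counts as a hit.

I take the new bond. Its target is an N5-C4 distance of 1.44 Å at the product end of the path. Next comes an N5-C4 distance of 2.19 Å at the transition state. The forecast of 2.15 Å for N5-C4 is 0.04 Å shorter than the calculated value and counts as a hit.

Bond orders are my next question. By bond order is meant the Wiberg bond order in the IAO basis, by charge the IAO charge, at B3LYP-D3(BJ)/def2-SVP.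

The ring shows N5-C4 with a bond order of 0.31 at the transition state and O3-C6 with a bond order of 0.38. Around C7 I read C7-O3 with a bond order of 1.39 and N5-C7 with a bond order of 1.55. Around C2 I read C6-C2 with a bond order of 1.38 and C2-C4 with a bond order of 1.45.

How far has each drawn bond come? O3-C6 has made 58% of its change in bond order. N5-C4 has made 32% of its change in bond order. O3-C6 is further along than N5-C4 at the transition state. By this measure, bond making and bond breaking are less balanced than the forecaster expected. Along the path the bonds change in one stage. The optimised structure has a synchronicity of 0.71 at the transition state. The two forming and breaking bonds have made 45% of their change in bond order on average at the transition state. The blind forecast that the transition state would be central holds: this is a central transition state.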